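`C[Si](C)(C)O[C:1](=[CH2:9])[O:7][CH2:2]/[CH:3]=[CH:5]/Cl`

The ring in which the bonds change runs through C9, C1, O7, C2, C3 and C5, six reacting atoms that stand in a chair at the saddle point of this step: `C[Si](C)(C)O[C:1](=[CH2:9])[O:7][CH2:2]/[CH:3]=[CH:5]/Cl>>C[Si](C)(C)O[C:1]([CH2:9][C@@H:5](Cl)[CH:3]=[CH2:2])=[O:7]`. As drawn, from left to right, this step is a Claisen-type [3,3]-sigmatropic rearrangement of an allyl vinyl or allyl aryl ether, sulfide or amine.

What is the reactant at these atoms? It is one open chain. C1 is double-bonded to C9, a methylene end, and single-bonded to O7 and to the oxygen of a trimethylsilyloxy group. O7 links C1 to C2, a methylene carbon. C2 is joined to C3, and C3 is double-bonded to C5. C5 bears chlorine and one hydrogen, and as drawn the chlorine stands trans to C2 across that double bond.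

Which bonds change? C9-C5 forms and O7-C2 breaks. C1-O7 rises to a double bond, and C2-C3 rises to a double bond. C9-C1 drops to a single bond, and C3-C5 drops to a single bond.

What is new in the product, `[CH2:2]=[CH:3][C@H:5](Cl)[CH2:9][C:1](=[O:7])O[Si](C)(C)C`? C1 is now the carbonyl carbon of a trimethylsilyl ester. C5 is a stereocentre that bears chlorine, hydrogen, C9 and C3, and C2 is the methylene end of a vinyl group.

B3LYP-D3(BJ)/def2-SVP, gas phase, for energies, geometries and harmonic frequencies alike; in this class one molecule passes through the saddle point, and both barriers count from the reactant at its lowest located minimum. A barrier with zero-point energy is the electronic barrier plus the change in the energy that vibrations retain at absolute zero. -1.0 kcal/mol: that is the correction of this step, whose barrier is 20.9 kcal/mol in electronic energy and 19.9 kcal/mol with zero-point energy. 2,211 steps counted for the class: a median correction of -1.4 kcal/mol, four in five between -1.8 kcal/mol and -0.9 kcal/mol; this step's correction lies inside that range. An estimate for a further step of the class: its electronic barrier with 1.4 kcal/mol taken off, give or take 0.5 kcal/mol; at least four counted steps in five bear that out. The rule's answer for this step is 19.5 kcal/mol, the calculated barrier 19.9 kcal/mol; they part by 0.4 kcal/mol: inside the margin.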